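In `COC(OC)[C@H:2]1[O:7][C:3](=O)[C:6]1(C)C>>COC(OC)[CH:2]=[C:6](C)C.O=[C:3]=[O:7]`, a dimethoxymethyl group and one hydrogen sit on C2, two methyl groups sit on C6, and a carbonyl oxygen sits on C3. As drawn, from left to right, this step is a loss of carbon dioxide from a beta-lactone ([2+2] cycloreversion to an alkene). The left side is one molecule, `COC(OC)[C@H:2]1[O:7][C:3](=O)[C:6]1(C)C`, with a four-membered ring of three carbons and one oxygen; the right side is two molecules, the alkene `COC([CH:2]=[C:6](C)C)OC` and carbon dioxide `O=[C:3]=[O:7]`. C6-C3 breaks and C2-O7 breaks. These two ring bonds share no atom, so the ring atoms end in two fragments, one holding C2 and C6 and the other holding C3 and O7. No bond forms between atoms that are unbonded on the left. C6-C2 rises to a double bond, the alkene of the product, and O7-C3 rises to a double bond, which gives C3 two double bonds to oxygen. On the left C2 is a stereocentre with its configuration drawn; on the right the alkene has no stereocentre. The two methyl groups on C6 are identical, so the drawn alkene has no cis and trans forms. A reaction energy here is the product side's energy less the reactant side's, taken between the separate, relaxed molecules of the two sides; in this class one molecule becomes two; the level is B3LYP-D3(BJ)/def2-SVP in the gas phase, for geometries and harmonic frequencies too; free energies are for ideal gases at 298.15 K, each species at 1 atm. This step's reaction energy: -7.5 kcal/mol in electronic energy, -22.3 kcal/mol in free energy; the correction is -14.8 kcal/mol. One molecule ends as two, so vibration has turned into free motion: the entropy term alone comes to -12.8 kcal/mol; beside the entropy term stands -2.0 kcal/mol of zero-point energy and thermal enthalpy. Over all 8,144 computed steps in which one molecule becomes two, whatever their class, none larger than 24 non-hydrogen atoms, the middle one of the corrections is -15.1 kcal/mol; four in five stay between -17.1 kcal/mol and -13.3 kcal/mol; for a similar step of a class not counted here: take 15.1 kcal/mol off its electronic reaction energy; margin 2.0 kcal/mol. That margin comes from the steps counted, most of which lose a small molecule, and does not hold for every class: many steps that split a molecule take off about 18 kcal/mol. -13.4 kcal/mol is the median correction of 172 counted steps of this one class; four in five of them lie from -14.3 kcal/mol to -13.1 kcal/mol; this step lies under that range. The class's rule gives a further step's reaction energy in free energy as its electronic reaction energy less 13.4 kcal/mol, give or take 0.9 kcal/mol, that range's farthest reach from its median; it is the correction's spread that the margin measures: how accurate the reaction energy is at this level is another matter. Here the rule by the count of molecules yields -22.6 kcal/mol and the calculation -22.3 kcal/mol: a gap of 0.3 kcal/mol, inside that rule's margin of 2.0 kcal/mol. With the class's median instead, -7.5 kcal/mol less 13.4 kcal/mol makes -20.9 kcal/mol, 1.4 kcal/mol away from the computed -22.3 kcal/mol, outside the class's margin of 0.9 kcal/mol; here the coarser rule comes nearer.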